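What could the forecaster see, and what was hidden? Visible were the reactant `C[O:1][C:2](O)(O)[CH2:7][O:9]N`, the product `C[O:1][CH2:7][C:2](O)(O)[O:9]N`, the list of changing bonds and the method. Hidden was every number of the calculation.

What do the drawings alone say? In the reactant the methoxy oxygen O1 is bonded to C2, which also carries two hydroxyl groups, and the aminooxy oxygen O9 is bonded to the methylene carbon C7. In the product the two oxygens have changed places. C2-O1 breaks and C7-O9 breaks. C2-O9 forms and C7-O1 forms. C2 and C7 are bonded to each other on both sides, so the reacting atoms make a ring of four.

How high did the forecaster think the barrier would be? The forecaster reasoned that a four-centre exchange of single bonds would give the two migrating oxygens poor overlap, so the barrier should be high. It reasoned that the two hydroxyl groups on C2 could support positive charge on that carbon and that this would make C2-O1 cheaper to stretch. The forecaster thought the aminooxy group a reasonable leaving group, so the charge building on O9 should be tolerated.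

How long should the two breaking bonds be? The forecaster argued that C7 has no such support and would gain less from positive charge, so C7-O9 should be the less stretched of the two.

Where should the saddle point lie? The forecaster reasoned that the step merely swaps one oxygen substituent for another between the two carbons, so the two sides should be close in energy. From that it expected a central transition state.

Now the geometry. What has to be known is the four distances in the ring, and the calculation gives lengths of 2.19 Å for C2-O9 and 1.89 Å for C7-O1 and 2.15 Å for C2-O1 and 1.91 Å for C7-O9 at the transition state. On the two breaking bonds set side by side: C2-O1 at the transition state, 2.15 Å, is longer than C7-O9, 1.91 Å.

A distance alone does not tell how much bond is present, and for that a definition is needed: by bond order is meant the Wiberg bond order in the IAO basis, by charge the IAO charge, at B3LYP-D3(BJ)/def2-SVP on the data set's geometries. The calculation then gives C2-O1 with a bond order of 0.18 at the transition state and C7-O9 with a bond order of 0.41. On the shares of change of the breaking pair: C2-O1 has made 84% of its change in bond order, and C7-O9 has made 58% of its change in bond order. On the forming pair: C2-O9 has made 17% of its change in bond order, and C7-O1 has made 43% of its change in bond order. Over the whole ring, the four forming and breaking bonds have made 51% of their change in bond order on average.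

Where does the charge sit at the saddle point? The calculation gives C2 with a charge of 0.59 e and C7 with a charge of -0.07 e. For the two oxygens it gives O1 with a charge of -0.57 e and O9 with a charge of -0.51 e.

Before any energy can be read, its convention must be fixed: barriers are counted from the reactant as the data set optimised it on its own; unless something else is named they are given in electronic energy, in the gas phase, at B3LYP-D3/TZVP. Bond orders and charges are ours, at B3LYP-D3(BJ)/def2-SVP on the geometries of the RGD1 data set; the energies are that set's own, at B3LYP-D3/TZVP; the set assigned the saddle point to this reaction with a trained classifier, and it reports no path followed from it at a DFT level.

How high is the climb? The calculation gives a barrier in electronic energy at B3LYP-D3/TZVP in the gas phase (above the reactant as the data set optimised it on its own) that comes to 71.9 kcal/mol. How do the two sides compare? It gives a reaction energy of -0.4 kcal/mol in electronic energy at B3LYP-D3/TZVP in the gas phase (between the molecules of the two sides, each as the data set optimised it on its own). And the way back? It gives a reverse barrier of 72.3 kcal/mol in electronic energy at B3LYP-D3/TZVP in the gas phase (above the product as the data set optimised it on its own).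

What became of each item? On the barrier: the blind forecast of 45.0 kcal/mol for the barrier in electronic energy at B3LYP-D3/TZVP in the gas phase (above the reactant as the data set optimised it on its own) lies 26.9 kcal/mol under the calculated value. On the bond from C2 to the methoxy oxygen: the blind forecast of 2.10 Å for C2-O1 at the transition state is 0.05 Å shorter than the calculated value and counts as a hit. On the bond from C7 to the aminooxy oxygen: the forecast of 1.98 Å for C7-O9 is 0.07 Å longer than the calculated value and counts as a hit. On the position of the saddle point: the blind forecast that the transition state would be central holds: the transition state is central.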